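`CC(=O)[C:4]#[N+:6][S-:2].C1C[C:9](=[O:5])C1`

An acetyl group sits on C4 of the nitrile sulfide, and two ring methylene groups flank C9 of the ketone, in the reaction `CC(=O)[C:4]#[N+:6][S-:2].C1C[C:9](=[O:5])C1>>CC(=O)[C:4]1=[N:6][S:2][C:9]2(CCC2)[O:5]1`. As drawn, from left to right, this step is a 1,3-dipolar cycloaddition of a nitrile sulfide to a carbonyl group.

The nitrile sulfide `CC(=O)[C:4]#[N+:6][S-:2]` holds its three reacting atoms, C4, N6 and S2, in an open chain. C4 and N6 are joined by a triple bond as drawn; N6 carries a formal positive charge and S2, at the end of the chain, a formal negative charge, with no further substituent on S2. The one group on C4 beyond N6 is the acetyl group, bonded through its own carbonyl carbon; the atoms of that group bear no labels and keep their bonds as drawn. The partner `[O:5]=[C:9]1CCC1` is cyclobutanone, a ring of four carbons in which C9 is the carbonyl carbon. C9 bears O5 through a double bond, and its other two bonds go to the ring methylene groups; O5 carries nothing else.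

Two bonds form: C4-O5 joins the carbon end of the nitrile sulfide to the ketone oxygen, and S2-C9 joins the sulfur end to the ketone carbon. O5-C9 drops to a single bond, and C4-N6, triple as drawn, is a double bond in the product. The formal charges on N6 and S2 are gone in `CC(=O)[C:4]1=[N:6][S:2][C:9]2(CCC2)[O:5]1`. New in it is a five-membered ring of C4, N6, S2, C9 and O5, spiro-fused at C9 to the ring of four carbons, and C4 bears the acetyl group in this new ring.

Electronic energies in the gas phase, barriers from the separated molecules; both levels on geometries from B3LYP-D3(BJ)/def2-SVP. This step's barrier reads 4.2 kcal/mol at B3LYP-D3(BJ)/def2-SVP and 8.0 kcal/mol at B3LYP-D3(BJ)/def2-TZVP, a move by +3.8 kcal/mol. In its class, 35 steps computed alike, the same change comes to +3.3 kcal/mol in the median and to between +2.2 kcal/mol and +4.2 kcal/mol in eight of ten: this step lies inside that span. What to allow for on a next step of this class computed alike: 1.1 kcal/mol around the barrier at B3LYP-D3(BJ)/def2-SVP with the class's median added, as in eight of ten or more of these steps. On this step itself 4.2 kcal/mol with the median added gives 7.5 kcal/mol, 0.5 kcal/mol from the 8.0 kcal/mol at B3LYP-D3(BJ)/def2-TZVP: within that allowance; with nothing added the two barriers lie 3.8 kcal/mol apart; this step is one of the 35 steps counted.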